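Note to self, so I can rebuild this step cold. The forecaster saw the two structures, the bonds that change, the level, the medium and the question asked, and it saw no number of the calculation.

The step as drawn is `Cl[C:4]#[N+:1][N-:8]c1ccccc1.FC(F)(F)C[C:3]#[CH:6]>>FC(F)(F)C[c:3]1[c:4](Cl)[n:1][n:8](-c2ccccc2)[cH:6]1`. As drawn, from left to right, this step is a 1,3-dipolar cycloaddition of a nitrile imine to an alkyne. Partner A is `Cl[C:4]#[N+:1][N-:8]c1ccccc1`, which bears N1, C4 and N8, and partner B is `[CH:6]#[C:3]CC(F)(F)F`, which bears C3 and C6. Reading the drawing: C4 carries the chlorine, N8 carries the phenyl group, and N1 stands between them. In the alkyne, C3 carries the trifluoroethyl group and C6 carries the hydrogen. Two bonds form, C4-C3 and N8-C6, and the product is a five-membered ring of C3, C4, N1, N8 and C6.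

Next, the reasoning from the structures alone. The forecaster reasoned that the carbon end of the dipole was the more reactive terminus. It reasoned that the nitrogen end was damped by conjugation with the phenyl ring. From this the forecaster expected C4-C3 to be the shorter of the two forming distances at the transition state. The forecaster judged the joining of C4 to the substituted carbon C3 to be the less favoured pairing, and it expected a somewhat higher barrier than the other orientation would give. It reasoned that nitrile imines were reactive dipoles, and it judged the alkyne only mildly electron-poor through the inductive pull of the trifluoroethyl group. The forecaster thought that the chlorine on C4 should not hinder the approach much. The forecaster reasoned that the step was highly exothermic, and it concluded that the transition state should lie early with both forming bonds still long.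

Now the calculation, starting with the geometry. The path runs in one stage. The new carbon-carbon bond closes with C4-C3 measuring 1.42 Å at the product end of the path, and the saddle point has C4-C3 measuring 2.38 Å at the transition state. The forecast of 2.20 Å for C4-C3 turned out 0.18 Å too short. Turning to the new nitrogen-carbon bond, the path ends with N8-C6 measuring 1.37 Å at the product end of the path, and the optimised saddle point shows N8-C6 measuring 2.48 Å at the transition state. The forecast of 2.50 Å for N8-C6 turned out 0.02 Å too long, which counts as a hit.

Energies come next. Unless the sentence names something else, read every energy as electronic energy with zero-point energy at ωB97M-V/def2-TZVP on geometries from B3LYP-D3(BJ)/def2-SVP in the gas phase and every barrier as measured from the complex of the two partners. For the whole step the calculation gives a reaction energy that comes to -108.1 kcal/mol in electronic energy with zero-point energy between the minima at the two ends of the path at ωB97M-V/def2-TZVP//B3LYP-D3(BJ)/def2-SVP in the gas phase. On the frontier orbitals, the gap from the HOMO of partner A to the LUMO of partner B at B3LYP-D3(BJ)/def2-SVP, 6.6 eV, is larger than the gap from the HOMO of partner B to the LUMO of partner A at B3LYP-D3(BJ)/def2-SVP, 5.5 eV. What does the approach cost the two partners? The electronic distortion energy of partner A at B3LYP-D3(BJ)/def2-SVP in the gas phase, 7.2 kcal/mol, is larger than that of partner B, 3.8 kcal/mol. Against that cost stands an electronic interaction energy of -10.0 kcal/mol between the two distorted partners at the transition state at B3LYP-D3(BJ)/def2-SVP in the gas phase. How high is the climb? With the saddle point and the minima on both sides kept as optimised at B3LYP-D3(BJ)/def2-SVP, the barrier in electronic energy with zero-point energy above the complex of the two partners in the gas phase comes to 7.7 kcal/mol at B3LYP-D3(BJ)/def2-SVP, 9.3 kcal/mol at M06-2X/6-31G(d), 10.8 kcal/mol at M06-2X/def2-TZVP, 7.6 kcal/mol at PBE0-D3(BJ)/def2-TZVP and 10.1 kcal/mol at ωB97M-V/def2-TZVP. The blind forecast of 13.0 kcal/mol for the barrier in electronic energy with zero-point energy above the complex of the two partners at ωB97M-V/def2-TZVP//B3LYP-D3(BJ)/def2-SVP in the gas phase turned out 2.9 kcal/mol too high.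

The last question is how far the bonds have come at the saddle point. Bond orders are Wiberg bond orders in the IAO basis and charges are IAO charges, at B3LYP-D3(BJ)/def2-SVP. Of the two forming bonds, the bond order of C4-C3 at the transition state, 0.18, and that of N8-C6, 0.15, are about the same. C4-C3 has made 14% of its change in bond order at the transition state, and N8-C6 has made 12% of its change in bond order. C4-C3 and N8-C6 are about equally far along at the transition state. Within the partners themselves, partner A shows an N1-N8 bond order of 1.44 at the transition state and a C4-N1 bond order of 1.99, and partner B shows a C3-C6 bond order of 2.67. The two forming bonds have made 13% of their change in bond order on average. The blind forecast that the transition state would be early holds: this is an early transition state.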